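In `C[Si:3](C)(C)[N:4](c1cccc(Cl)c1)[CH:7]=[O:5]>>C[Si:3](C)(C)[O:5]/[CH:7]=[N:4]/c1cccc(Cl)c1`, the bond Si3-O5 has to be made and the bond Si3-N4 has to be broken. The step drawn here, read from left to right, is a 1,3-shift of a silyl group from nitrogen to oxygen.

The reactant is a formamide in which N4 carries three partners: the silicon Si3 of a trimethylsilyl group, a phenyl ring with chlorine meta to the carbon bonded to nitrogen, and the formyl carbon C7. C7 bears one hydrogen and is drawn with a double bond to O5, and O5 has no other partner. No formal charge stands on any atom on either side of the drawing. The product is a trimethylsilyl formimidate. In it O5 has two partners, Si3 and C7, and N4 has two partners, C7 and the ring carbon. N4-C7 rises to a double bond in the drawing, and C7-O5 drops to a single bond. Across the N4-C7 double bond, the drawing places O5 and the aryl ring trans to each other. Si3 in the product has O5 as its fourth partner beside the three methyl groups.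

One set of geometries, optimised at B3LYP-D3(BJ)/def2-SVP, serves both levels; reaction energies are differences between the reactant and the product, each at its lowest located minimum; the energies are electronic, in the gas phase. This step's reaction energy reads -1.7 kcal/mol at B3LYP/def2-SVP and 2.1 kcal/mol at B3LYP-D3(BJ)/def2-SVP; that is a shift of +3.8 kcal/mol; the two levels give the reaction energy opposite signs. Over 198 counted steps of this class, the median shift is +1.9 kcal/mol, with eight of ten between +1.0 kcal/mol and +3.6 kcal/mol; this step is among those counted and lies over that span. With a further step of this class in hand, the estimate of the reaction energy at B3LYP-D3(BJ)/def2-SVP is the value at B3LYP/def2-SVP plus 1.9 kcal/mol, with a margin of 1.7 kcal/mol, that span's farthest reach from its median; such a margin covers the move from one level to the other and says nothing of the error left at the second. Applied to this step, the rule turns -1.7 kcal/mol into 0.2 kcal/mol (plus 1.9 kcal/mol); the value computed at B3LYP-D3(BJ)/def2-SVP is 2.1 kcal/mol; 1.9 kcal/mol apart, outside the margin.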